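The groups on and next to the reacting atoms can be read from the reaction as drawn, `Fc1cccc([C@@H:2]([CH3:6])[O:3][CH:5]=[O:9])c1>>Fc1cccc([CH:2]=[CH2:6])c1.[O:3]=[CH:5][OH:9]`. As drawn, from left to right, this step is an ester pyrolysis (syn elimination of an acid from a carboxylic or carbonic ester).

The reactant `[CH3:6][C@@H:2]([O:3][CH:5]=[O:9])c1cccc(F)c1` is a formate ester of a secondary benzylic alcohol. Its stereocentre C2 bears one hydrogen, the aryl ring, the methyl carbon C6 and the ester oxygen O3. The aryl ring carries a fluorine meta to the ring carbon joined to C2, and neither the fluorine nor any ring atom stands among the reacting atoms. C6 bears three hydrogens, and H6 is the one of these that moves. O3 links C2 to the formyl carbon C5, which bears one hydrogen and the carbonyl oxygen O9. O9 is bonded to C5 alone. The molecule is neutral, and every atom as drawn is free of formal charge.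

Six atoms take part: H6, C6, C2, O3, C5 and O9. They lie along one chain, from H6 through the two carbons and the ester group to the carbonyl oxygen. Between reactant and products the H6-C6 bond breaks and the H6-O9 bond forms. The C2-O3 bond breaks as well. C6-C2 rises to a double bond. O3-C5 rises to a double bond, and C5-O9 drops to a single bond. At the saddle point the reacting atoms form a ring of six atoms. One molecule gives two: the styrene `[CH2:6]=[CH:2]c1cccc(F)c1`, in which C2 and C6 make up a new vinyl group on the aryl ring, and formic acid `[O:3]=[CH:5][OH:9]`, in which O9 now bears the former H6 and O3 is the carbonyl oxygen on C5.

B3LYP-D3(BJ)/def2-SVP for energies, geometries and harmonic frequencies alike, an ideal gas at 298.15 K and 1 atm; in this class one molecule passes through the saddle point, and barriers count from the reactant at its lowest located minimum. Added here are the changes in zero-point energy and thermal enthalpy and the entropy term, which is minus the temperature times the change in entropy. The barrier goes from 43.6 kcal/mol in electronic energy to 39.0 kcal/mol in free energy: by -4.6 kcal/mol. By itself the entropy term is -0.2 kcal/mol: on one molecule's way to the saddle point, translation and nearly all rotation stay as they were. Four in five of 208 counted reactions of the class show a correction from -5.8 kcal/mol to -3.8 kcal/mol, median -4.8 kcal/mol; here it lies inside that range. A margin of 1.0 kcal/mol around the electronic barrier less 4.8 kcal/mol took in at least four in five of these reactions: keep it for a further reaction. 43.6 kcal/mol less 4.8 kcal/mol leaves 38.8 kcal/mol; computed: 39.0 kcal/mol; the gap, 0.2 kcal/mol, lies inside the margin.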